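Which bonds are made and broken in `CO[C@H:9]1[C:2](=O)[CH:7]=[C:6]1OC(C)=O>>CO/[CH:9]=[C:6](/OC(C)=O)[CH:7]=[C:2]=O`? As drawn, from left to right, this step is an electrocyclic ring opening of a cyclobutenone to a vinylketene. The bond that breaks is C2-C9, and no new bond forms between atoms that stand apart in the reactant. The reactant `CO[C@H:9]1[C:2](=O)[CH:7]=[C:6]1OC(C)=O` has a four-membered ring of C2, C7, C6 and C9. C2 is the ketone carbon. C7 bears one hydrogen and is double-bonded to C6, which bears the acetoxy group through its oxygen. C9 bears one hydrogen and the methoxy group, and it is the stereocentre of the reactant. Cutting C2-C9 leaves an open chain running C9, C6, C7, C2, the product `CO/[CH:9]=[C:6](\[CH:7]=[C:2]=O)OC(C)=O`. C6-C9 rises to a double bond. C7-C6 drops to a single bond. C2-C7 rises to a double bond, and C2 now carries two double bonds, one to C7 and one to its oxygen. C9 is now an alkene carbon and no longer a stereocentre. Across C6-C9 the product is drawn with the methoxy group trans to the acetoxy group and cis to C7. Nothing was optimised in a solvent model: the gas-phase geometries are kept, and the energy in such a model is computed on them as they are; barriers are heights above the reactant at its lowest located minimum; barriers are told in electronic energy, at B3LYP-D3(BJ)/def2-SVP. In the gas phase this step's barrier is 30.2 kcal/mol; in a conductor-like polarizable continuum model of acetonitrile it is 32.0 kcal/mol, and the shift is +1.8 kcal/mol. Taking the 919 counted steps of the class together, a median shift of +1.4 kcal/mol is found, and a span of +0.4 kcal/mol to +2.1 kcal/mol for eight of ten; this step belongs to those counted and lies within that span. If a further step of this class is in question, the barrier in the conductor-like model of acetonitrile is estimated as the one in the gas phase plus 1.4 kcal/mol, plus or minus 1.0 kcal/mol (so far does the span reach from its median); the margin is as wide as the shift scatters in the class and says nothing of a model's accuracy; at 1.0 kcal/mol the margin is over half of the median's 1.4 kcal/mol: the rule says which way the barrier shifts rather than how far. Taking this step as the case, 30.2 kcal/mol plus 1.4 kcal/mol is 31.6 kcal/mol; computed in the conductor-like model of acetonitrile, the barrier is 32.0 kcal/mol, and that leaves 0.4 kcal/mol, inside the margin; without the 1.4 kcal/mol of the rule the gap is 1.8 kcal/mol.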